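Let me start you at the drawing, with the groups on and beside the reacting atoms: `C/[CH:4]=[CH:2]/C=[C:3](/O)[O:7]N>>C[CH:4]([O:7]N)[CH:2]1C=[C:3]1O`. Sorted by what happens to the bonds, this step stands with steps that start from one molecule, from a public data set, recomputed alike, in which likewise a carbon-carbon bond forms, a carbon-oxygen bond forms, a carbon-oxygen bond breaks and a carbon-carbon double bond becomes a single bond. In the steps of one class the same bonds change and the same ones share an atom; the members have at most 10 non-hydrogen atoms.

What do you see in the reactant? You have an open chain of five carbons with two carbon-carbon double bonds, a conjugated diene. At one end of the diene stands C4, which carries a methyl group and a hydrogen and is double-bonded to C2. C2 carries a hydrogen and is joined by a single bond to an unlabelled carbon with one hydrogen, and that carbon is double-bonded to C3. What sits on C3? A hydroxyl group and O7, and O7 in turn bears an amino group. Now, which bonds change? C3-O7 breaks, and C4-O7 forms, so O7 and its amino group end up on the other end of the diene. C2-C4 drops to a single bond. C3-C2 forms as a new bond. What is new in the product? A cyclopropene ring made of C2, C3 and the unlabelled carbon, in which C3 bears just its hydroxyl group, while C4, outside the ring, now bears O7 beside its methyl group and hydrogen.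

The geometries come from B3LYP-D3(BJ)/def2-SVP; the barriers, electronic energies in the gas phase, count from the minimum at the reactant end of the path. The barrier of this step: 95.2 kcal/mol at B3LYP-D3(BJ)/def2-SVP; 96.4 kcal/mol at ωB97M-V/def2-TZVP; the move, +1.2 kcal/mol. In its class, 125 steps computed alike, the same change comes to +0.1 kcal/mol in the median and to between -1.9 kcal/mol and +3.1 kcal/mol in eight of ten: this step lies inside that span. The class's median move is small, +0.1 kcal/mol, so it is the allowance that counts; take the barrier at B3LYP-D3(BJ)/def2-SVP of a next step computed alike and add the median of its class; the barrier at ωB97M-V/def2-TZVP should lie within 3.0 kcal/mol of that: in the class itself that held for eight of ten or more of the steps. With nothing added this step's barriers at B3LYP-D3(BJ)/def2-SVP and at ωB97M-V/def2-TZVP lie 1.2 kcal/mol apart; the sum with the median, 95.3 kcal/mol, is 1.1 kcal/mol off, within the allowance. The 125 steps counted include this step.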